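The forecaster saw the two structures, the bonds that change, the level and the medium. Numbers of the calculation stayed hidden from it. I start where it started, with the drawing: `CC(=O)[C:3]#[N+:7][O-:1].N#C/[CH:9]=[CH:8]/C(F)(F)F>>CC(=O)[C:3]1=[N:7][O:1][C@H:9](C#N)[C@H:8]1C(F)(F)F`.

As drawn, from left to right, this step is a 1,3-dipolar cycloaddition of a nitrile oxide to an alkene.

Partner A is `CC(=O)[C:3]#[N+:7][O-:1]`, which bears O1, C3 and N7, and partner B is `N#C/[CH:9]=[CH:8]/C(F)(F)F`, which bears C8 and C9.

I read the atoms one by one. C3 carries the acetyl group and is triply bonded to N7. N7 bears the formal positive charge and O1 the formal negative one. C8 and C9 are joined by a double bond. C8 carries the trifluoromethyl group and C9 the cyano group. On the right of the arrow a ring of five atoms runs through C3, N7, O1, C9 and C8. C3-C8 forms. O1-C9 forms. C8-C9 drops to a single bond, and C3-N7 drops to a double bond. That much is plain from the drawing.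

Now the reasoning from those structures. The forecaster judged both partners to be electron-poor. It reasoned that the acetyl group would deactivate partner A, and that the cyano and trifluoromethyl groups would deactivate partner B. The forecaster concluded that the frontier-orbital match would be mediocre. The forecaster expected a barrier moderately above that of a simple nitrile oxide on an unsubstituted alkene. The forecaster reasoned that the carbon end of the dipole should bond the more strongly, so C3-C8 should be the shorter forming bond and O1-C9 the longer one. It argued that the cyano group on C9 would favour a later closure of O1-C9. The forecaster reasoned that closing the ring would release considerable energy. It expected the transition state to lie on the early side.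

Now I turn to the calculation, one question at a time. I begin with the frontier orbitals of each partner. For partner A the calculation places the HOMO of partner A at -7.6 eV at B3LYP-D3(BJ)/def2-SVP and the LUMO of partner A at -2.3 eV at B3LYP-D3(BJ)/def2-SVP. Partner B has the HOMO of partner B at -8.7 eV at B3LYP-D3(BJ)/def2-SVP and the LUMO of partner B at -2.6 eV at B3LYP-D3(BJ)/def2-SVP. I cross the two pairs. The gap from the HOMO of partner B to the LUMO of partner A at B3LYP-D3(BJ)/def2-SVP, 6.4 eV, is larger than the gap from the HOMO of partner A to the LUMO of partner B at B3LYP-D3(BJ)/def2-SVP, 5.1 eV.

Next I need an energy scale. What follows is electronic energy at ωB97M-V/def2-TZVP on geometries from B3LYP-D3(BJ)/def2-SVP in the gas phase wherever nothing else is named, with each barrier counted from the separated molecules.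

What does bending the partners cost? The electronic distortion energy of partner B at B3LYP-D3(BJ)/def2-SVP in the gas phase, 5.0 kcal/mol, is smaller than that of partner A, 16.2 kcal/mol. I set that against the attraction between them. The 16.2 kcal/mol of electronic energy to distort partner A, the 5.0 kcal/mol of electronic energy to distort partner B and the electronic interaction energy of -17.0 kcal/mol between them add up to the barrier of 4.2 kcal/mol in electronic energy above the separated molecules at B3LYP-D3(BJ)/def2-SVP in the gas phase.

Does a surrounding medium change the height? Going from the gas phase to the SMD (solvation model based on density) continuum model of acetonitrile at B3LYP-D3(BJ)/def2-SVP, in electronic energy, raises the barrier, counted from the separated molecules, by 1.7 kcal/mol. Going from the gas phase to the SMD (solvation model based on density) continuum model of toluene at B3LYP-D3(BJ)/def2-SVP, in electronic energy, raises the barrier, counted from the separated molecules, by 1.9 kcal/mol.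

What about the two ends of the step? The two sides differ by a -48.1 kcal/mol reaction energy in electronic energy between the separate, relaxed molecules of the two sides at ωB97M-V/def2-TZVP//B3LYP-D3(BJ)/def2-SVP in the gas phase.

Now the height itself, method by method. Keeping the structures of the saddle point and of the minima on both sides as B3LYP-D3(BJ)/def2-SVP gave them, the barrier in electronic energy above the separated molecules in the gas phase is 4.2 kcal/mol at B3LYP-D3(BJ)/def2-SVP, 10.5 kcal/mol at B3LYP/6-31G(d), 7.5 kcal/mol at M06-2X/6-31G(d), 10.4 kcal/mol at ωB97X-D/6-311+G(d,p) and 9.7 kcal/mol at ωB97M-V/def2-TZVP. The blind forecast of 15.0 kcal/mol for the barrier in electronic energy above the separated molecules at ωB97M-V/def2-TZVP//B3LYP-D3(BJ)/def2-SVP in the gas phase was 5.3 kcal/mol too high.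

I move on to the geometry of the saddle point. I take the carbon-carbon contact and commit to it alone. The optimised structure has C3-C8 at 2.12 Å at the transition state. The forecast of 2.18 Å for C3-C8 was 0.06 Å too long, which counts as a hit. Then the carbon-oxygen contact. Here the structure has O1-C9 at 2.47 Å. The forecast of 2.40 Å for O1-C9 was 0.07 Å too short, which counts as a hit. For scale, I set beside them C3-C8 at 1.51 Å at the product end of the path and O1-C9 at 1.46 Å.

Lengths alone leave me short of a measure, so I switch to bond orders. By bond order is meant the Wiberg bond order in the IAO basis, at B3LYP-D3(BJ)/def2-SVP.

How far have the new bonds come? The bond order of C3-C8 at the transition state, 0.32, is larger than that of O1-C9, 0.18. And the bonds that were there from the start? The saddle point carries a bond order of 2.03 for C3-N7 at the transition state, a bond order of 1.56 for C8-C9 and a bond order of 1.48 for N7-O1.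

Which way does the path run? Along the path C3-C8 changes before O1-C9. Along the path the bonds change in one stage.

I put the progress of each new bond on one scale. C3-C8 has covered 33% of the way to its product bond order at the transition state. Next to it, O1-C9 has covered 20% of the way to its product bond order. The two forming bonds have made 26% of their change in bond order on average. The blind forecast that the transition state would be early holds: this is an early transition state.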